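Let us put the step on the board and look at it unhurriedly: `[CH2:11]=[CH:4][C:1](C)(C)[O:9][c:2]1[n:13][c:3]2cccc[c:10]2[c:7](CN2CCCC2)[cH:8]1>>c1cc[c:3]2[c:10](=[C:7](CN3CCCC3)[C@@H:8]([C:2]([N:13]=2)=[O:9])[CH2:11][CH:4]=[C:1](C)C)c1`. The forecaster thought that the main cost of this step would lie in the rings. In kind, the step is the Claisen rearrangement of an allyl aryl ether.

We read the drawing before we go on. C11-C8 forms and C1-O9 breaks. In the product O9 stands on C2 as a carbonyl oxygen, C1 carries its two methyl groups on a double bond to C4, and the C11-C4 double bond has become single.

Now we retell the forecaster's reasoning. Attack at C8 should cost the nitrogen ring its aromatic stabilisation. The forecaster reasoned that the benzo ring would also be forced into a quinoid form. It judged the product to be strongly uphill. The forecaster expected the transition state to carry much of that penalty. The carbonyl forming at C2 should give only partial compensation. Against the penalty, the two methyl groups on C1 should weaken the carbon-oxygen bond, and they should stabilise positive charge at that carbon. The forecaster concluded that this saving would roughly offset the quinoid penalty. It expected a barrier set by that balance. The forecaster pictured a loose transition state. The breaking bond should be well stretched because of the tertiary carbon. The forecaster expected the forming bond to be long, on the mistaken ground that the endothermic step would push bond formation later; by Hammond's postulate, an endothermic step favours a product-like transition state with a shorter forming bond.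

We turn to the calculation. A neural network potential named OrbMol v2 gave the energies and geometries. Counting starts at the reactant-side minimum, with gas-phase electronic energy, if nothing else is said.

What separates the two sides of the step? We have a 24.3 kcal/mol reaction energy from the first minimum to the last. Over the step as drawn, the computation gives a barrier that comes to 44.2 kcal/mol. The blind guess of 34.0 kcal/mol for the barrier lay 10.2 kcal/mol too low. The path started from one initial conformer.

Next we look at the bonds themselves. GFN2-xTB supplied the Wiberg bond orders. Around C2 we read an O9-C2 bond order of 1.49 in the transition structure and a C2-N13 bond order of 1.25. Around C4 the computation returns a C4-C1 bond order of 1.45 and a C11-C4 bond order of 1.43. In the ring we see a C8-C7 bond order of 1.32, a C7-C10 bond order of 1.38 and a C3-N13 bond order of 1.42.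

Now the forming bond. The saddle point carries a C11-C8 bond order of 0.38. For its length we write down C11-C8 at 1.57 Å at the path's product end and C11-C8 at 2.11 Å at the saddle point. The guess of 2.30 Å for C11-C8 was 0.19 Å too long.

That leaves the breaking bond. The saddle point carries a C1-O9 bond order of 0.19. For its length we write down C1-O9 at 1.45 Å at the start of the path and C1-O9 at 2.23 Å in the transition state. The forecast of 2.35 Å for C1-O9 came out 0.12 Å too long. The potential was fitted to ωB97M-V with def2-TZVPD. A fit to DFT on similar steps lowered the energy of the saddle point by three tenths of a kcal/mol.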